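`Fc1ccc([C@@H:4]([CH:3]=[CH2:7])[O:1][C:6](C(Cl)(Cl)Cl)=[NH:5])cc1`

Two bonds are at issue: N5-C7 has to be made and O1-C4 has to be broken. The step as drawn is `Fc1ccc([C@@H:4]([CH:3]=[CH2:7])[O:1][C:6](C(Cl)(Cl)Cl)=[NH:5])cc1>>Fc1ccc(/[CH:4]=[CH:3]\[CH2:7][NH:5][C:6](C(Cl)(Cl)Cl)=[O:1])cc1`. As drawn, from left to right, this step is a [3,3]-sigmatropic rearrangement of an allylic imidate to an amide (the Overman type).

Take nothing from the name and read the atoms instead. O1 is bonded to C4 and to C6. C4 carries a hydrogen, the fluorinated benzene ring and C3, and C3 is joined by a double bond to C7, the methylene end of the vinyl group. C6 carries O1, the trichloromethyl group and N5, which is joined to C6 by a double bond and bears one hydrogen. In the reactant, nothing links N5 to C7. In the product, C6-O1 rises to a double bond, N5-C6 drops to a single bond, C4-C3 rises to a double bond and C3-C7 drops to a single bond. The trichloromethyl group stays on C6, and the fluorine stays on its ring. At the transition state, the reacting atoms O1, C4, C3, C7, N5 and C6 form a ring of six atoms, a chair.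

A drawing settles which atoms end up joined. It leaves open the height of the climb, the place of the saddle point and the timing of the two bonds, and for those the calculation has to speak. Two conventions come in here. Energies are given in electronic energy at B3LYP-D3(BJ)/def2-SVP in the gas phase, unless something else is named, and a barrier is counted from the minimum at the reactant end of the path. The bond orders are of Wiberg's kind, in the IAO basis and the charges are IAO charges.

How long are N5-C7 and O1-C4 on the climb? At 23% of the stretch of the path in which the bonds change the electronic energy at B3LYP-D3(BJ)/def2-SVP in the gas phase is 23.7 kcal/mol above the minimum at the reactant end of the path, with N5-C7 at 2.52 Å (bond order 0.09), O1-C4 at 1.82 Å (0.55).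

Where, between the loss of O1-C4 and the making of N5-C7, does the transition state lie? The transition state comes at 41% of the stretch of the path in which the bonds change. How far have the changes at N5-C7 and O1-C4 come there? Judged by how far the bond changes have come at the transition state, 42% on average (under 40% early, over 60% late), the transition state is central; the per cent of the stretch says where it lies on the way, which is another measure. Which of the two bonds stands ahead at that saddle point? At the transition state, N5-C7 is less advanced than O1-C4.

How high is the saddle point that has to be passed for O1-C4 to break? The calculation finds a barrier of 26.2 kcal/mol in electronic energy above the minimum at the reactant end of the path at B3LYP-D3(BJ)/def2-SVP in the gas phase. Beside it stands a barrier of 34.1 kcal/mol in electronic energy above the minimum at the reactant end of the path at ωB97M-V/def2-TZVP//B3LYP-D3(BJ)/def2-SVP in the gas phase.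

Do N5-C7 and O1-C4 change together or one after the other? Along the path N5-C7 lags behind O1-C4. And where along the way does each of them stand at the midpoint of its change? O1-C4 reaches half of its change at 32% of the stretch of the path in which the bonds change, and N5-C7 reaches half of its change at 63% of that stretch. The path has a single stage.

Now look again at N5 and C7, and at O1 and C4: how do they stand beyond the saddle point? At 76% of the stretch of the path in which the bonds change the electronic energy at B3LYP-D3(BJ)/def2-SVP in the gas phase is 15.0 kcal/mol above the minimum at the reactant end of the path, with N5-C7 at 1.88 Å (bond order 0.67), O1-C4 at 2.34 Å (0.07). The point at 76% of that stretch is not the path's end: its energy stands 37.7 kcal/mol above the minimum at the product end of the path. The step as a whole has a -22.7 kcal/mol reaction energy in electronic energy between the minima at the two ends of the path at B3LYP-D3(BJ)/def2-SVP in the gas phase.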